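I start with what is drawn. The first partner is `COc1ccc(/[CH:4]=[N+:7](/C)[O-:1])cc1`. C4 carries one hydrogen and the methoxyphenyl ring. N7 carries a methyl group and a formal positive charge. O1 carries the formal negative charge. The three atoms C4, N7 and O1 stand in a row, and both ends of that row are open to a new bond.

The second partner is `C1[CH:5]=[CH:6]1`. It is a ring of three carbons. C5 and C6 share the double bond, and one methylene carbon bridges them. The two alkene carbons bear the same groups, so I have no question of orientation to settle there.

Now the bonds. C4-C5 forms. O1-C6 forms. That closes a new ring out of C4, N7, O1, C6 and C5, fused to the three-membered ring, which stays intact. C4-N7 drops to a single bond. C5-C6 drops to a single bond. I commit to that list for both paths.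

Where is the fork, then? The bonds are the same. The paths go by the names exo and endo. The exo path ends at `COc1ccc([C@H:4]2[C@H:5]3C[C@H:6]3[O:1][N:7]2C)cc1`, the endo path at `COc1ccc([C@H:4]2[C@@H:5]3C[C@@H:6]3[O:1][N:7]2C)cc1`. The two products differ in the configuration at C5 and C6 relative to C4.

What would one say from the structures alone? The forecaster reasoned that the aryl group and the methyl group on nitrogen should act alike in both paths. The forecaster pictured the methylene bridge lying over the dipole in the endo approach, where its carbon-hydrogen bonds could interact attractively with the developing framework. Against that the forecaster expected some repulsion between the bridge and the nitrone's substituents. The forecaster judged that the attraction would outweigh the repulsion. The forecaster expected that the endo path would have the lower barrier, with a margin that should be small.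

I need a convention now: barriers are counted from the separated molecules; unless something else is named they are given in electronic energy, in the gas phase, at ωB97M-V/def2-TZVP//B3LYP-D3(BJ)/def2-SVP. On the two barriers, the blind forecast that the endo path would have the lower barrier does not hold: the barrier in electronic energy above the separated molecules at ωB97M-V/def2-TZVP//B3LYP-D3(BJ)/def2-SVP in the gas phase on the exo path, 9.5 kcal/mol, and that on the endo path, 10.1 kcal/mol, are about the same.

Next the gap itself. In the calculation, the barrier in electronic energy above the separated molecules at ωB97M-V/def2-TZVP//B3LYP-D3(BJ)/def2-SVP in the gas phase of the endo path and that of the exo path lie 0.6 kcal/mol apart, which counts as about the same. I check the geometry's own level as well, where the barrier in electronic energy above the separated molecules at B3LYP-D3(BJ)/def2-SVP in the gas phase on the exo path, 4.8 kcal/mol, and that on the endo path, 5.7 kcal/mol, are about the same.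

Now the products. For the energy of reaction, the reaction energy in electronic energy between the separate, relaxed molecules of the two sides at ωB97M-V/def2-TZVP//B3LYP-D3(BJ)/def2-SVP in the gas phase on the exo path, -54.5 kcal/mol, and that on the endo path, -53.7 kcal/mol, are about the same.

Then the transition states, each a ring of five reacting atoms. One convention again: bond orders are Wiberg bond orders in the IAO basis, at B3LYP-D3(BJ)/def2-SVP. On their place along the path, the transition state is early in both paths. I ask about the two forming bonds on each path in turn: at the exo transition state, O1-C6 and C4-C5 are about equally far along, and at the endo transition state, O1-C6 and C4-C5 are about equally far along. Setting the saddle points side by side, the two paths are about the same in the mean share of their change in bond order that the two forming bonds have made, the share of its change in bond order that C4-C5 has made, the share of its change in bond order that O1-C6 has made and the synchronicity, all at the transition state.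

That leaves the verdict on the fork: the exo path and the endo path lie too close to name a winner.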